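Two bonds have to be made in `O=[C:8]=[CH:6]F.CC(C)C=[C:4]=[O:1]>>CC(C)/C=[C:4]1/[C@H:6](F)[C:8](=O)[O:1]1`: C6-C4 and C8-O1. As drawn, from left to right, this step is a [2+2] cycloaddition of two ketenes to a 4-alkylidene beta-lactone (the diketene type).

What are the two molecules? One is fluoroketene. In it, C8 carries a double bond to its oxygen and a double bond to C6, and C6 bears one fluorine and one hydrogen. The other is isopropylketene. In it, C4 carries a double bond to O1 and a double bond to a carbon that bears one hydrogen and the isopropyl group.

Which atoms meet? C6, the fluorine-bearing carbon of the one ketene, is joined to C4, the carbonyl carbon of the other. C8, the carbonyl carbon of the fluoroketene, is joined to O1, the oxygen of the isopropylketene. Each molecule thus gives two atoms to the new ring: C6 and C8 from the fluoroketene, C4 and O1 from the isopropylketene.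

What becomes of the bonds already there? C6-C8 drops to a single bond, and C4-O1 drops to a single bond. Neither pair of atoms comes apart, so nothing breaks in this step as drawn.

What does the product look like? Going round its ring, O1 is bonded to C4, C4 to C6, C6 to C8, and C8 back to O1, which makes a ring of four atoms. C8 keeps the double bond to its own oxygen. C4 keeps its double bond to the carbon outside the ring, and that carbon still bears the isopropyl group.

What sits on the reacting atoms? C6 bears the fluorine directly, along with its hydrogen. In the product, C6 is drawn as a stereocentre, with fluorine, hydrogen, C4 and C8 as its four neighbours. The isopropyl group stands on none of the four reacting atoms: it sits on the carbon next to C4. C4 itself bears no hydrogen, and neither does C8. O1 carries nothing beyond its bonds to C4 and C8.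

How far a bond has come means the share that it has made of its change in Wiberg bond order between the path's two ends; energies are electronic, at B3LYP-D3(BJ)/def2-SVP, in the gas phase, counted from the complex of the two partners.

The barrier comes to 18.5 kcal/mol, the reaction energy to -34.4 kcal/mol.

At the saddle point C6-C4 measures 1.86 Å (bond order 0.47) and C8-O1 measures 2.55 Å (bond order 0.11).

29%: so far, on the mean, the two forming bonds have come at the saddle point; over 251 steps of the class, computed alike, the median is 33%, and the middle eight tenths run from 26% to 44%: this step lies inside that span.

Of these steps the half with a reaction energy of -30.8 kcal/mol or under has its saddle points at a median of 28%, the other half at 39%: in this class the bonds have come less far at the saddle points of the more downhill steps; this step is of the more downhill half.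

Three classes computed alike, in the order of their median reaction energies, each with that median and with the median of how far the bonds have come at its saddle points: 405 steps of the kind a 1,3-dipolar cycloaddition of a sulfine (a thiocarbonyl oxide) to an alkyne: -57.5 kcal/mol, 30%; this step's own class, 251 steps: -30.8 kcal/mol, 33%; 152 steps of the kind a [1,5]-sigmatropic shift of a silyl group around a cyclopentadiene ring: +1.4 kcal/mol, 51%.

In 97 of every 100 steps of this step's class the bond that stands in C6-C4's place is further along at the saddle point than the one in C8-O1's, in 0 the other way round; in 3 the two are level or no call can be made; in this step C6-C4 is the further along.

On a next step of this step's class allow for 11 points to either side of the class's median: eight of ten or more of its steps lie within that; less far the more downhill that next step is. At the more reliable ωB97M-V/def2-TZVP the median reaction energy for the 1,3-dipolar cycloaddition of a sulfine to an alkyne would be about -50 kcal/mol in place of -57.5 kcal/mol.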